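Question: what does the step `N[c:7]1[cH:4][c:5](N)[nH][cH:1]1>>N[C:7]1=[CH:4][C@:5]2(N)N[C@H:1]12` do to its ring, and how does its barrier stand among the steps of its class? The class of this step gathers steps that start from one molecule, drawn from two public data sets and recomputed alike, in each of which, as here, a carbon-carbon bond forms, an aromatic carbon-carbon bond becomes a double bond, two aromatic carbon-carbon bonds become single bonds and two aromatic carbon-nitrogen bonds become single bonds. Membership goes by the changing bonds and by which of them share an atom, not by what else the molecule bears; the largest member has 9 non-hydrogen atoms.

An amino group sits on C5, which is bonded to the ring nitrogen and to C4. C1 bears one hydrogen and is bonded to the same nitrogen and to C7. C7 carries the other amino group and lies between C1 and C4, and C4 bears one hydrogen. The reactant is a diaminopyrrole: a five-membered aromatic ring of four carbons and one nitrogen, and that nitrogen bears a hydrogen. The two ring carbons bonded to the nitrogen, C5 and C1, are the pair that join: C5-C1 forms across the ring. C5-C4 drops to a single bond, C7-C1 drops to a single bond, and C4-C7 rises to a double bond. The product is bicyclic. The new bond closes a three-membered ring of C5, C1 and the nitrogen, fused along C5-C1 to a four-membered carbon ring that holds the double bond. C5 now has four single bonds, to its amino nitrogen, the ring nitrogen, C4 and C1, and C1 has four, to the ring nitrogen, C7, C5 and its hydrogen.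

Counted from the minimum at the reactant end of the path: electronic energies, gas phase, geometries from B3LYP-D3(BJ)/def2-SVP throughout. This step's barrier reads 83.8 kcal/mol at B3LYP-D3(BJ)/def2-SVP and 81.0 kcal/mol at ωB97M-V/def2-TZVP, a move by -2.8 kcal/mol. Eight of ten of the 60 steps of its class computed alike show a move between -3.5 kcal/mol and -1.8 kcal/mol, with a median of -2.7 kcal/mol: this step lies inside that span. For a next step of this class computed alike, add the class's median to its barrier at B3LYP-D3(BJ)/def2-SVP and allow 0.9 kcal/mol either way for the barrier at ωB97M-V/def2-TZVP: it held in eight of ten or more of these steps. Left as it stands, this step's 83.8 kcal/mol at B3LYP-D3(BJ)/def2-SVP lies 2.8 kcal/mol from its barrier at ωB97M-V/def2-TZVP; once the median is added the distance is 0.1 kcal/mol (the sum: 81.1 kcal/mol): within the allowance. This step is itself among the 60 steps counted.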